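Let us begin with what the forecaster could see: the two structures, the bonds that change, the level and the medium. It could see nothing of the calculation, neither an energy nor a distance. So we put the reaction on the board as drawn: `C[C:1](=O)[C:7](=[O:3])/[C:9](C)=[CH:5]\O>>C[C:1](=O)[CH:5](O)[C:9](C)=[C:7]=[O:3]`.

On the left, C1 is the carbonyl carbon of an acetyl group and is bonded to C7. C7 carries O3 as a ketone oxygen and is bonded to C9. C9 bears a methyl group and is doubly bonded to C5, and C5 carries a hydroxyl group. On the right, C1 sits on C5, which keeps its hydroxyl group, and C7 is doubly bonded to both C9 and O3. So C7-C1 breaks, C1-C5 forms, C9-C5 drops to a single bond and C7-C9 rises to a double bond.

Now we follow the forecaster's reasoning. The forecaster pictured a concerted shift of C1 through a four-membered cyclic array of C1, C7, C9 and C5. The forecaster argued that orbital overlap for this suprafacial carbon migration would be poor. It reasoned that the empty pi orbital of the carbonyl carbon could help C1 hold both termini at once. The hydroxyl group on C5 should also make that carbon a willing acceptor of the acetyl carbon. The forecaster judged that this would lower the cost somewhat. The forecaster inferred a figure for the barrier from these arguments. It assumed that the product would lie above the reactant, and that this would pull the transition state to the middle of the path. The forecaster concluded that C1 should sit nearly symmetrically between C7 and C5, with C1-C5 slightly shorter than C7-C1.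

Now we turn to the calculation, and we fix one convention before any energy goes on the board: what follows is electronic energy at ωB97M-V/def2-TZVP on geometries from B3LYP-D3(BJ)/def2-SVP in the gas phase wherever nothing else is named, with each barrier counted from the minimum at the reactant end of the path. How high is the climb? We arrive at a 77.1 kcal/mol barrier in electronic energy above the minimum at the reactant end of the path at ωB97M-V/def2-TZVP//B3LYP-D3(BJ)/def2-SVP in the gas phase. The blind forecast of 42.0 kcal/mol for the barrier in electronic energy above the minimum at the reactant end of the path at ωB97M-V/def2-TZVP//B3LYP-D3(BJ)/def2-SVP in the gas phase was 35.1 kcal/mol too low. The same path carries a reaction energy in electronic energy between the minima at the two ends of the path at ωB97M-V/def2-TZVP//B3LYP-D3(BJ)/def2-SVP in the gas phase that comes to 10.4 kcal/mol. The path has a single stage, and its saddle point has a single imaginary frequency of 636i cm-1.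

What do the two bonds around C1 look like at the top? On the departing side we have C7-C1 measuring 1.55 Å at the reactant end of the path and C7-C1 measuring 1.91 Å at the transition state. The forecast of 2.10 Å for C7-C1 was 0.19 Å too long. On the receiving side we have C1-C5 measuring 1.53 Å at the product end of the path and C1-C5 measuring 2.29 Å at the transition state. The forecast of 2.05 Å for C1-C5 was 0.24 Å too short. Setting the two side by side on the board, C7-C1 at the transition state, 1.91 Å, is shorter than C1-C5, 2.29 Å.

How far have the bonds travelled? We need a second convention for that question: by bond order is meant the Wiberg bond order in the IAO basis, by charge the IAO charge, at B3LYP-D3(BJ)/def2-SVP. Around C1 we read C1-C5 with a bond order of 0.26 at the transition state and C7-C1 with a bond order of 0.46. Along the chain from C5 to O3 we read C9-C5 with a bond order of 1.07, C7-C9 with a bond order of 1.51 and C7-O3 with a bond order of 1.70. The motion across the top deserves a glance as well: of the stretching of the two forming and breaking bonds in the imaginary mode, C7-C1 makes up 61%. Then we come to the distance covered. C1-C5 has covered 28% of the way to its product bond order at the transition state, and C7-C1 has covered 51% of the way to its product bond order. The two forming and breaking bonds have made 39% of their change in bond order on average. The blind forecast that the transition state would be central does not hold: the saddle point is early.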